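A: Start with the drawn structures. The methoxy member is `CO[C:6]1=[CH:5][C@H:1](C)[C:7](=O)[O:9][CH2:8]1` and the trifluoromethyl member is `C[C@@H:1]1[CH:5]=[C:6](C(F)(F)F)[CH2:8][O:9][C:7]1=O`. Each is a six-membered lactone. A methyl group sits on C1 in both, and the ring double bond is C5-C6. The one difference is the group on C6.

B: Where does that group stand relative to the reacting atoms?

A: On C6 itself, an atom whose bonds change. C6 is bonded to C5 and to C8, and C8 carries O9.

B: What has to happen in the step?

A: C1-C7 breaks and C8-O9 breaks. C7 leaves with O9 and its carbonyl oxygen as carbon dioxide. C1-C5 rises to a double bond, C6-C8 rises to a double bond, C7-O9 rises to a double bond, and C5-C6 drops to a single bond. Written out for the methoxy member, the step is `CO[C:6]1=[CH:5][C@H:1](C)[C:7](=O)[O:9][CH2:8]1>>CO[C:6](/[CH:5]=[CH:1]\C)=[CH2:8].O=[C:7]=[O:9]`.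

B: What would one expect from the group on C6?

A: The forecaster reasoned that C8-O9 would run ahead of C1-C7. It expected a partial positive charge on C8 and, mistakenly, on C6, which is the middle carbon of an allyl unit whose ends, C8 and C5, would share such a charge. On that mistaken premise, it expected the methoxy group to stabilize that charge and bring the transition state down. The trifluoromethyl group would destabilize the same charge. The forecaster reasoned that conjugation of the methoxy group in the reactant would offset part of that advantage. It expected the methoxy member to have the lower barrier and put a number on the gap.

B: Unless something else is named, an energy here is an electronic energy at ωB97M-V/def2-TZVP on geometries from B3LYP-D3(BJ)/def2-SVP in the gas phase, and a barrier is counted from the reactant at its lowest located minimum. On the order of the two members, the blind forecast that the methoxy member would have the lower barrier does not hold: the barrier in electronic energy above the reactant at its lowest located minimum at ωB97M-V/def2-TZVP//B3LYP-D3(BJ)/def2-SVP in the gas phase for the trifluoromethyl member, 52.5 kcal/mol, is lower than that for the methoxy member, 55.8 kcal/mol. The blind forecast of 4.0 kcal/mol for the gap by which the methoxy member would lie below the other, both barriers taken in electronic energy above the reactant at its lowest located minimum at ωB97M-V/def2-TZVP//B3LYP-D3(BJ)/def2-SVP in the gas phase, came out 7.3 kcal/mol too large.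

A: Member to member, the barrier in electronic energy above the reactant at its lowest located minimum at ωB97M-V/def2-TZVP//B3LYP-D3(BJ)/def2-SVP in the gas phase of the methoxy member lies 3.3 kcal/mol above that of the trifluoromethyl member.

B: Now the transition states. Take C8-O9, the breaking bond on the neighbour of C6.

A: By bond order is meant the Wiberg bond order in the IAO basis, at B3LYP-D3(BJ)/def2-SVP. The two members are about the same in the mean share of their change in bond order that the two breaking bonds have made and the share of its change in bond order that C8-O9 has made, all at the transition state.

B: And the other breaking bond, C1-C7?

A: The share of its change in bond order that C1-C7 has made at the transition state of the methoxy member, 32%, is smaller than that at the transition state of the trifluoromethyl member, 42%.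

B: Which bond is further along in each member?

A: At the transition state of the methoxy member, C1-C7 is less advanced than C8-O9, and C8-O9 is further along than C1-C7 at the transition state of the trifluoromethyl member.

B: How evenly do the two bonds change?

A: The synchronicity at the transition state of the methoxy member, 0.64, is smaller than that at the transition state of the trifluoromethyl member, 0.78.

B: Where on the path does the transition state sit, and where does the step end?

A: The transition state is central in both members. For the end of the step, the reaction energy in electronic energy between the separate, relaxed molecules of the two sides at ωB97M-V/def2-TZVP//B3LYP-D3(BJ)/def2-SVP in the gas phase for the trifluoromethyl member, 2.3 kcal/mol, and that for the methoxy member, 1.5 kcal/mol, are about the same.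

B: And the barriers on the level that gave the geometries?

A: The barrier in electronic energy above the reactant at its lowest located minimum at B3LYP-D3(BJ)/def2-SVP in the gas phase for the trifluoromethyl member, 47.0 kcal/mol, is lower than that for the methoxy member, 49.2 kcal/mol.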